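What has to happen to the bonds in `C[CH2:5]/[C:7](=[CH:3]\C(=O)O)[NH2:8]>>C[CH2:5][CH:3](C(=O)O)[C-:7]=[NH2+:8]`?

The bond to be made is C5-C3, and the bond to be broken is C5-C7. In this step, as in every member of its class, a carbon-carbon bond forms, a carbon-carbon bond breaks, a carbon-nitrogen single bond becomes a double bond and a carbon-carbon double bond becomes a single bond; the members are steps that start from one molecule, all from a public data set and recomputed here. In the steps of one class the same bonds change and the same ones share an atom; the members have at most 10 non-hydrogen atoms.

Let us take the drawing slowly, atom by atom. The reactant, `C[CH2:5]/[C:7]([NH2:8])=[CH:3]\C(=O)O`, is an open-chain carboxylic acid with a carbon-carbon double bond between C3 and C7. C7 bears the amino group, whose nitrogen is N8, and an ethyl group attached through its methylene carbon C5. C3, the other end of the double bond, bears one hydrogen and the carboxylic acid group. C5-C7 breaks, and C5-C3 forms at the other end of that double bond. C7-C3 drops to a single bond, and C7-N8 rises to a double bond. At the saddle point, C5, C3 and C7 form a three-membered ring, and N8 lies outside it. In the product, `C[CH2:5][CH:3]([C-:7]=[NH2+:8])C(=O)O`, C3 is a saturated carbon that bears the ethyl group as a new substituent. C7 has two neighbours, C3 and N8, and a formal negative charge, while N8, with its two hydrogens, has a formal positive charge.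

In this class one molecule passes through the saddle point; level, geometries and harmonic frequencies: B3LYP-D3(BJ)/def2-SVP, gas phase; both barriers count from the minimum at the reactant end of the path. Zero-point energy is what a molecule's vibrations keep at absolute zero; a barrier takes in its change from starting point to saddle point. This step's barrier is 86.9 kcal/mol in electronic energy and 84.3 kcal/mol with zero-point energy: a correction of -2.6 kcal/mol. -2.0 kcal/mol is the median correction over 110 of the class's steps, and -2.6 kcal/mol to -1.6 kcal/mol holds four in five of them; the step told here lies at the lower end of that range. With 2.0 kcal/mol taken off, the electronic barrier met the barrier with zero-point energy within 0.6 kcal/mol in at least four of five counted steps; the same serves for a further step of the class. Here: 86.9 kcal/mol less 2.0 kcal/mol leaves 84.9 kcal/mol, against 84.3 kcal/mol computed: 0.6 kcal/mol apart, inside the margin.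

How often such an estimate holds was counted on some computed cases of the class; for further cases it may hold less often.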